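What the forecaster could see was the pair of drawn structures, `C[N:5](C)[CH2:6][C:1](C)(C)[O:4]N` and `C[N:5](C)[C:1](C)(C)[CH2:6][O:4]N`, the list of bonds that change, and the question asked. What it could not see was any energy, any optimised distance, any bond order. The drawn structures say this much. The dimethylamino nitrogen N5 sits on the methylene carbon C6 in the reactant and on the carbon C1, which carries two methyl groups, in the product. The oxygen O4, which bears an amino group, travels the opposite way. C1-N5 forms and C6-O4 forms, while C1-O4 breaks and C6-N5 breaks. The link between C1 and C6 is drawn unchanged on both sides, and the four reacting atoms make up a ring of four atoms at the saddle point.

From this the forecaster reasoned that a four-centre exchange should be costly, since two bonds would have to be partly made and partly broken around a small ring with poor overlap. It thought that the lone pair on N5 could ease the passage by bridging both carbons as the bond from C1 to oxygen stretched. The two methyl groups on C1 were expected to support positive charge there, so the forecaster expected C1-O4 to be the longer of the two carbon-oxygen contacts at the saddle point. In the forecaster's view the oxygen would be a mediocre leaving group and a weak nucleophile toward C6, which should keep the barrier up. The forecaster judged the two ends of the path to be close in energy, and it reasoned that the transition state should therefore lie near the middle of the path.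

The geometry comes before the energy. At the reactant end the optimised structure has a C1-O4 distance of 1.44 Å at the reactant end of the path and a C6-N5 distance of 1.46 Å. For the breaking carbon-oxygen contact the saddle point shows a C1-O4 distance of 2.45 Å at the transition state. The forecast of 2.10 Å for C1-O4 was 0.35 Å too short. The other oxygen contact appears as a C6-O4 distance of 2.18 Å. On this second distance, the forecast of 2.00 Å for C6-O4 was 0.18 Å too short. The two contacts of nitrogen stand at a C1-N5 distance of 1.76 Å and a C6-N5 distance of 1.66 Å.

Distances alone leave open how much bonding remains, and a convention is needed here: by bond order is meant the Wiberg bond order in the IAO basis, by charge the IAO charge, at B3LYP-D3(BJ)/def2-SVP. On that measure, C1-O4 has covered 93% of the way to its product bond order at the transition state, and C6-O4 has covered 18% of the way to its product bond order. For the nitrogen, C1-N5 has covered 61% of the way to its product bond order, whereas C6-N5 has covered 33% of the way to its product bond order. The oxygen carries -0.35 e on O4 at the reactant end of the path and -0.68 e on O4 at the transition state. Over the whole set, on average the four forming and breaking bonds stand at 51% of their change in bond order. As to where the saddle point lies, the blind forecast that the transition state would be central holds: this is a central transition state.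

There remains the cost of reaching this arrangement. A word on conventions: unless something else is named, an energy here is an electronic energy at ωB97M-V/def2-TZVP on geometries from B3LYP-D3(BJ)/def2-SVP in the gas phase, and a barrier is counted from the minimum at the reactant end of the path. Between the two minima the calculation finds a 5.6 kcal/mol reaction energy in electronic energy between the minima at the two ends of the path at ωB97M-V/def2-TZVP//B3LYP-D3(BJ)/def2-SVP in the gas phase. At this level the two ends lie further apart in energy than the forecaster expected. Two other functionals were applied to the same geometries, yielding a barrier in electronic energy above the minimum at the reactant end of the path at B3LYP-D3(BJ)/def2-SVP in the gas phase that comes to 81.2 kcal/mol and a barrier in electronic energy above the minimum at the reactant end of the path at M06-2X/def2-TZVP//B3LYP-D3(BJ)/def2-SVP in the gas phase that comes to 83.6 kcal/mol. The reference value is a barrier in electronic energy above the minimum at the reactant end of the path at ωB97M-V/def2-TZVP//B3LYP-D3(BJ)/def2-SVP in the gas phase that comes to 82.4 kcal/mol. The blind forecast of 45.0 kcal/mol for the barrier in electronic energy above the minimum at the reactant end of the path at ωB97M-V/def2-TZVP//B3LYP-D3(BJ)/def2-SVP in the gas phase was 37.4 kcal/mol too low.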